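How does this azide join onto this alkene, and how high is the climb on the way?

Begin at the reactant end, with the reaction as drawn: `COC(=O)[N:8]=[N+:5]=[N-:4].C/[CH:9]=[CH:2]\C1OCCO1>>COC(=O)[N:8]1[N:5]=[N:4][C@@H:9](C)[C@H:2]1C1OCCO1`. The step drawn here, read from left to right, is a 1,3-dipolar cycloaddition of an azide to an alkene.

Let us read the two molecules atom by atom. The azide `COC(=O)[N:8]=[N+:5]=[N-:4]` is a chain of three nitrogens. N8 carries the methyl ester group through its carbonyl carbon, N5 in the middle has a formal positive charge, and N4 at the end of the chain has a formal negative charge. The alkene `C/[CH:9]=[CH:2]\C1OCCO1` has its double bond between C2 and C9. C9 bears a methyl group and C2 bears a cyclic acetal. That acetal is a ring of five atoms, two of them oxygen.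

Now turn to the right-hand side. The product `COC(=O)[N:8]1[N:5]=[N:4][C@@H:9](C)[C@H:2]1C1OCCO1` holds a new ring of five atoms, three of them nitrogen and two of them carbon. Two bonds form: N8-C2 and N4-C9. Each end of the nitrogen chain is now tied to one alkene carbon: N8 to C2, which bears the acetal, and N4 to C9, which bears the methyl group. C2-C9 drops to a single bond, and so does N8-N5. The formal charges of the azide are absent from the product as drawn.

The drawing leaves open where along the path the transition state stands, how far the forming bonds have come there, and how high it lies. To follow the path we need two conventions. Throughout, energies are given in electronic energy at B3LYP-D3(BJ)/def2-SVP in the gas phase and a barrier is counted from the complex of the two partners, unless something else is named. Here, by bond order is meant the Wiberg bond order in the IAO basis.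

Take the pairs N8 with C2 and N4 with C9, the atoms of the two new bonds: 3% of the way along the stretch of the path in which the bonds change, the electronic energy at B3LYP-D3(BJ)/def2-SVP in the gas phase lies 11.3 kcal/mol above the complex of the two partners; N8-C2 measures 2.50 Å (bond order 0.06), N4-C9 measures 2.60 Å (0.06).

Where along the path does the transition state stand? The transition state is reached at 43% of the stretch of the path in which the bonds change.

How far have the two forming bonds come at that point? The two forming bonds have made 34% of their change in bond order at the transition state, on average: by that measure (under 40% early, over 60% late) it is early; where it lies on the way, in per cent of the stretch, is another measure.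

And how high does it lie? The calculation gives a barrier of 18.9 kcal/mol at B3LYP-D3(BJ)/def2-SVP in the gas phase, in electronic energy, above the complex of the two partners. Beside it stands a barrier of 23.9 kcal/mol at ωB97M-V/def2-TZVP//B3LYP-D3(BJ)/def2-SVP in the gas phase, in electronic energy, above the complex of the two partners. The path runs in one stage.

Now look again at N8-C2 and N4-C9: 97% of the way along the stretch of the path in which the bonds change, the electronic energy at B3LYP-D3(BJ)/def2-SVP in the gas phase lies 9.8 kcal/mol below the complex of the two partners; N8-C2 measures 1.65 Å (bond order 0.86), N4-C9 measures 1.53 Å (0.94). The point at 97% of that stretch is not the path's end: its energy stands 15.0 kcal/mol above the minimum at the product end of the path. In the calculation the step has a reaction energy of -24.8 kcal/mol at B3LYP-D3(BJ)/def2-SVP in the gas phase, in electronic energy, between the minima at the two ends of the path.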